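What the forecaster could see is what we now draw on the board: the two structures, the bonds that change, the level, the medium and what was asked. It saw no number of the calculation. Here is the step as drawn: `c1cc(ccc1F)C(c1oc2c(c1N)cc(c[n:2]2)Br)=O.c1c(F)ccc(c1)[CH2:7][Br:1]>>Nc1c2cc(c[n+:2](c2oc1C(=O)c1ccc(cc1)F)[CH2:7]c1ccc(cc1)F)Br.[Br-:1]`. The drawing shows an SN2 attack on an alkyl halide by the ring nitrogen of a pyridine-type heteroarene. We read off the labels: N2 is the ring nitrogen of the substrate, and C7 is the methylene carbon of the fluorobenzyl bromide. N2-C7 forms and C7-Br1 breaks, and the products are a ring cation and bromide.

Let us follow the forecaster's reasoning from those drawings. The forecaster reasoned that two neutral molecules becoming an ion pair would have to pay for the separation almost entirely through attraction within the pair. The forecaster judged the ring nitrogen to be a little weaker as a nucleophile than in simple pyridine. The forecaster reasoned that the benzylic carbon should help and that bromide should be a good leaving group. The forecaster thought that contacts between the partners would be partly lost at the saddle point and would raise the barrier. The forecaster argued that the free energy correction should add only a little. For the geometry, the forecaster expected C7-Br1 to be clearly stretched at the transition state. The forecaster pictured N2-C7 there as fairly advanced but loose because of the benzylic centre.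

Now we turn to the calculation. The zero is the complex of both partners, with gas-phase free energy (low modes after Grimme, at 298 K and 1 atm), save where noted. The source of both energies and geometries is the neural network potential OrbMol v2.

How high is the step? The calculation shows a barrier of 40.9 kcal/mol. The blind forecast of 27.0 kcal/mol for the barrier was 13.9 kcal/mol too low. One starting conformer lies behind the barrier.

Next we look at the forming bond, where the optimised structures have an N2-C7 length of 1.48 Å in the path's last minimum and N2-C7 measuring 1.91 Å at the transition state. The guess of 2.10 Å for N2-C7 came out 0.19 Å too long.

Before we go on to the other bond, we need one definition on the board. GFN2-xTB provided both the charges and the Wiberg bond orders. How far have the two bonds changed? The saddle point shows N2-C7 with a bond order of 0.39 in the transition state and C7-Br1 with a bond order of 0.40. What about the two partners? Here the substrate has given up charge at the transition state, and the fluorobenzyl bromide has taken up charge at the saddle point.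

That leaves the breaking bond, and we write down C7-Br1 measuring 1.95 Å at the start of the path and C7-Br1 measuring 2.63 Å at the saddle. The forecast of 2.50 Å for C7-Br1 proved 0.13 Å too short. The potential stands in for ωB97M-V with def2-TZVPD.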